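`N#C[C:5]#[N+:8][O-:4].O=C1C=CC(=O)[CH:6]=[C:3]1F`

Ring to keep in view at the transition state: five atoms, C5, N8, O4, C3 and C6, in `N#C[C:5]#[N+:8][O-:4].O=C1C=CC(=O)[CH:6]=[C:3]1F>>N#C[C:5]1=[N:8][O:4][C@:3]2(F)C(=O)C=CC(=O)[C@H:6]12`. Left partner, a nitrile oxide. Reading along the chain: a cyano group, then C5, then a triple bond to N8, then a single bond to O4. N8 is drawn with a plus charge and O4 with a minus charge, on neighbouring atoms. Right partner, a quinone: a six-membered carbon ring with two carbonyl groups opposite each other and two ring double bonds. One of those double bonds is C6-C3. C3 bears the fluorine, C6 bears a hydrogen, and each of the two is joined to a carbonyl carbon. The other ring double bond has a hydrogen on both of its carbons and stays as it is in the product.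

What has to happen? The chain ends are C5 and O4, the ends of the ring double bond are C6 and C3, and the drawing pairs them: C5 with the hydrogen-bearing C6, O4 with the fluorine-bearing C3. So two bonds form, C5-C6 and O4-C3. C5-N8 drops to a double bond and C6-C3 drops to a single bond. N8 and O4 are drawn neutral in the product. Nothing leaves: every atom of both partners ends up in the one product. There C3 carries fluorine, O4, C6 and a carbonyl carbon, and C6 carries hydrogen, C5, C3 and the other carbonyl carbon. Both are drawn as stereocentres. C3-C6 is now the bond shared by the new ring and the six-membered carbon ring.

Energies are electronic, at B3LYP-D3(BJ)/def2-SVP; the barrier is counted from the complex of the two partners; each number in a solvent rests on single points at the gas-phase geometries and is set against the gas phase; 0.5 kcal/mol or less counts as about the same. Joining the nitrile oxide to the quinone comes, in the calculation, with a barrier of 15.1 kcal/mol in the gas phase. The cyano group on C5 and the fluorine on C3 stay attached in the drawn change. With the conductor-like model, acetonitrile leaves the barrier unchanged to the tenth of a kcal/mol; toluene leaves it unchanged to the tenth of a kcal/mol: both count as about the same as in the gas phase. With SMD, acetonitrile raises the barrier by 0.2 kcal/mol; toluene raises it by 0.6 kcal/mol: the first counts as about the same as in the gas phase. For toluene SMD leaves the barrier 0.6 kcal/mol above the conductor-like model's, the larger of the two gaps between the models. Charges are IAO charges. The labelled atoms are C5, the nitrile oxide carbon bearing the cyano group, N8 and O4, the nitrogen and oxygen of the nitrile oxide, C3, the ring carbon bearing fluorine, and C6, the ring carbon bearing hydrogen; C5-C6 and O4-C3 form, C5-N8 drops to a double bond and C6-C3 drops to a single bond. Signs aside, the labelled atoms bear 0.12 e less charge at the transition state than at the reactant end of the path. Take 100 steps computed alike whose labelled atoms bear over 0.10 e less charge, signs aside, at the transition state: acetonitrile in the conductor-like model lowers the barrier in 31 of them, leaves it about the same in 36 and raises it in 33; this step is among the 36 with about the same barrier; in SMD acetonitrile leaves this step's barrier about the same.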